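Student: When a paper quotes a barrier for this cycloaddition, how high is it, and how does the number depend on the level named beside it?

Tutor: Let us start from the structures as drawn. The first molecule is `COC(=O)[C:6](C#N)=[N+:7]=[N-:2]`. Its carbon C6 carries a methyl ester group and a cyano group, and it is joined to N7, which bears a formal positive charge; N2 at the end of the chain bears the formal negative charge. The second molecule is `N#CC[CH:5]=[CH2:8]`. Here C5 holds a methylene group that ends in a cyano group, while C8 is the unsubstituted methylene end of the alkene.

In the product `COC(=O)[C@:6]1(C#N)[N:7]=[N:2][CH2:8][C@H:5]1CC#N` the two molecules are joined at two places. C6-C5 forms, and N2-C8 forms. C5-C8 drops to a single bond, and C6-N7 drops to a single bond as well. At the saddle point the reacting atoms C6, N7, N2, C8 and C5 form a ring of five atoms, with the ester carbonyl group turned s-trans to the reacting C6-N7 double bond. The saddle point and the minima on both sides were optimised at B3LYP-D3(BJ)/def2-SVP in the gas phase; every other level named below is a single point on those geometries.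

Two things are open now. How high is the climb from the two separate molecules to the saddle point? And what do the other levels make of the same climb?

One convention comes before any energy: unless something else is named, an energy here is an electronic energy at B3LYP-D3(BJ)/def2-SVP in the gas phase, and a barrier is counted from the separated molecules.

As for the climb itself, on the geometries optimised at B3LYP-D3(BJ)/def2-SVP, the saddle point's and those of the minima on both sides, the barrier in electronic energy above the separated molecules in the gas phase comes to 16.1 kcal/mol at B3LYP-D3(BJ)/def2-SVP, 20.3 kcal/mol at M06-2X/6-311+G(d,p) and 21.7 kcal/mol at ωB97M-V/def2-TZVP.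

What of the energy released once the ring has closed? The geometry's own level finds a reaction energy of -23.3 kcal/mol in electronic energy between the separate, relaxed molecules of the two sides at B3LYP-D3(BJ)/def2-SVP in the gas phase. The next level yields a reaction energy of -28.2 kcal/mol in electronic energy between the separate, relaxed molecules of the two sides at M06-2X/6-311+G(d,p)//B3LYP-D3(BJ)/def2-SVP in the gas phase. The third level comes to a reaction energy of -28.6 kcal/mol in electronic energy between the separate, relaxed molecules of the two sides at ωB97M-V/def2-TZVP//B3LYP-D3(BJ)/def2-SVP in the gas phase.

Now the shifts of the barrier, in the same order of levels. Set against B3LYP-D3(BJ)/def2-SVP, M06-2X/6-311+G(d,p)//B3LYP-D3(BJ)/def2-SVP raises the barrier, counted from the separated molecules, by 4.3 kcal/mol, both in electronic energy in the gas phase. Set against B3LYP-D3(BJ)/def2-SVP, ωB97M-V/def2-TZVP//B3LYP-D3(BJ)/def2-SVP raises the barrier, counted from the separated molecules, by 5.7 kcal/mol, both in electronic energy in the gas phase.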